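`C1C[C:5](=[O+:1][O-:2])C1.Fc1cc(F)cc(C[SH:8])c1`

Bonds to make: C5-S8 and O2-H8. Bond to break: S8-H8. All of it sits in the drawn reaction, `C1C[C:5](=[O+:1][O-:2])C1.Fc1cc(F)cc(C[SH:8])c1>>Fc1cc(F)cc(C[S:8][C:5]2([O:1][OH:2])CCC2)c1`. As drawn, from left to right, this step is an addition of the S-H bond of a single thiol molecule across a carbonyl oxide, computed in the gas phase.

Going through the structures one at a time, so I can find this again. The carbonyl oxide is `[O-][O+]=C1CCC1`, built on a four-membered carbon ring. In the labelled form, `C1C[C:5](=[O+:1][O-:2])C1`, C5 is the ring carbon that carries the oxygen chain: C5 is double-bonded to O1, O1 has the formal positive charge, and O2 at the tip has the formal negative charge. The thiol is `Fc1cc(F)cc(C[SH:8])c1`: a benzene ring with two fluorine atoms and one methylene group, and that methylene group holds S8, which holds H8. The drawn product is `[OH:2][O:1][C:5]1([S:8]Cc2cc(F)cc(F)c2)CCC1`. Reading it off: C5 holds S8 and O1 as well as its two ring neighbours, the former H8 sits on O2, and C5-O1 drops to a single bond. The formal charges on O1 and O2 are gone.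

Conventions for everything below: energies are given in electronic energy at B3LYP-D3(BJ)/def2-SVP in the gas phase and a barrier is counted from the complex of the two partners, unless something else is named. For the bonds, bond orders are Wiberg bond orders in the IAO basis. The path runs in one stage.

Where does the transition state lie? The transition state lies at 18% of the stretch of the path in which the bonds change. The atoms to watch there are C5, O2, S8 and H8. At 18% of the stretch of the path in which the bonds change, the electronic energy at B3LYP-D3(BJ)/def2-SVP in the gas phase is 3.4 kcal/mol above the complex of the two partners, with C5-S8 at 2.78 Å (bond order 0.19), O2-H8 at 1.49 Å (0.25), S8-H8 at 1.47 Å (0.71). The climb to the transition state comes out as a barrier of 3.4 kcal/mol in electronic energy above the complex of the two partners at B3LYP-D3(BJ)/def2-SVP in the gas phase. A second figure for the same climb is a barrier of 4.3 kcal/mol in electronic energy above the complex of the two partners at ωB97M-V/def2-TZVP//B3LYP-D3(BJ)/def2-SVP in the gas phase.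

How far have the three forming and breaking bonds come at the transition state? Early or late is judged here by the bond orders: on average the three forming and breaking bonds have come 19% of their way at the transition state (early under 40%, late over 60%), which makes it early; the place on the way, in per cent of the stretch, is a second measure. Of the two bonds at H8, which has come further there? At the transition state, O2-H8 and S8-H8 are about equally far along. And do O2-H8 and S8-H8 change together or one after the other? Along the path O2-H8 and S8-H8 change together. Where does each of the three bonds reach the midpoint of its change? O2-H8 reaches half of its change at 26% of the stretch of the path in which the bonds change; S8-H8 reaches half of its change at 26% of that stretch; C5-S8 reaches half of its change at 34% of that stretch.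

On to the same three bonds, C5-S8, O2-H8 and S8-H8, at the other side of the stretch. At 97% of the stretch of the path in which the bonds change, the electronic energy at B3LYP-D3(BJ)/def2-SVP in the gas phase is 26.9 kcal/mol below the complex of the two partners, with C5-S8 at 2.01 Å (bond order 0.87), O2-H8 at 0.99 Å (0.78), S8-H8 at 2.19 Å (0.10). At 97% of that stretch the path is not yet at its end: the energy there lies 6.1 kcal/mol above the minimum at the product end of the path. The step has a reaction energy that comes to -33.0 kcal/mol in electronic energy between the minima at the two ends of the path at B3LYP-D3(BJ)/def2-SVP in the gas phase.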